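What could the forecaster see, and what not? The forecaster could see the structures and the bonds that change, and it could see no number of the calculation. A reader starts from the same place, with the step as drawn: `[CH2:2]=[O+:1][O-:8].CC(=O)OC[CH:4]=[C:7](C)C>>CC(=O)OC[C@@H:4]1[CH2:2][O:1][O:8][C:7]1(C)C`. The step drawn here, read from left to right, is a 1,3-dipolar cycloaddition of a carbonyl oxide to an alkene. Partner A is `[CH2:2]=[O+:1][O-:8]`, which bears O1, C2 and O8, and partner B is `CC(=O)OC[CH:4]=[C:7](C)C`, which bears C4 and C7.

What can be read off the drawing alone? The product holds a five-membered ring with an oxygen-oxygen link in it. Two bonds form, C2-C4 and O8-C7, while C2-O1 drops to a single bond and C4-C7 drops to a single bond. C4 carries one hydrogen and the acetoxymethyl group, and C7 carries two methyl groups. The drawing says nothing of how far these changes have gone at the saddle point, or of what the saddle point costs.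

The forecaster reasoned from the substituents on the alkene. It reasoned that the two methyl groups would make C7 the carbon best able to carry positive character. The forecaster inferred that C2 would engage C4 first, and that O8 would then close onto C7. From that one would expect the C2-C4 distance at the transition state to be clearly the shorter of the two forming distances. The forecaster judged that the dipole was very reactive, so the transition state should come early on the path, with both distances still long of their final values. For the height, it reasoned that the electron-rich alkene would keep the barrier small, while the methyl groups on C7 would add some resistance to the closing of the oxygen-carbon bond.

Each of these claims needs its own number, and the geometry comes before any energy. Is there a true saddle point for both bonds at once? The calculation locates one with a single imaginary frequency of 207i cm-1. How is the motion in that mode shared out? Of the stretching of the two forming bonds in the imaginary mode, C2-C4 makes up 66%, and of the stretching of the two forming bonds in the imaginary mode, O8-C7 makes up 34%.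

Next, the carbon-carbon contact. The optimised structure has a C2-C4 distance of 2.43 Å at the transition state. The forecast of 2.20 Å for C2-C4 was 0.23 Å too short.

Now the oxygen-carbon contact. The same structure has an O8-C7 distance of 2.52 Å. The forecast of 2.45 Å for O8-C7 was 0.07 Å too short, which counts as a hit.

Lengths alone need a scale. For that, the path closes with a C2-C4 distance of 1.53 Å at the product end of the path and an O8-C7 distance of 1.46 Å.

A distance is an indirect measure of bonding, so what do the bond orders say? A definition has to come with them: the bond orders are of Wiberg's kind, in the IAO basis and the charges are IAO charges, at B3LYP-D3(BJ)/def2-SVP. The new contacts carry a bond order of 0.21 for C2-C4 at the transition state and a bond order of 0.14 for O8-C7. The two bonds of the partners that are losing order stand at a bond order of 1.44 for C2-O1 and a bond order of 1.64 for C4-C7. Set on a common scale, C2-C4 stands at 22% of its change in bond order, and O8-C7 stands at 15% of its change in bond order. The two forming bonds have made 19% of their change in bond order on average. The blind forecast that the transition state would be early holds: the transition state is early.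

Has charge moved between the partners by this point? Partner B has given up 0.09 e of charge at the transition state, and partner A has taken up 0.09 e of charge at the transition state. Which pair of frontier orbitals lies closer? The gap from the HOMO of partner A to the LUMO of partner B at B3LYP-D3(BJ)/def2-SVP, 6.7 eV, is larger than the gap from the HOMO of partner B to the LUMO of partner A at B3LYP-D3(BJ)/def2-SVP, 4.2 eV.

That leaves the energy, and a number there means nothing until its terms are fixed: energies are given in electronic energy at ωB97M-V/def2-TZVP//B3LYP-D3(BJ)/def2-SVP in the gas phase, unless something else is named, and a barrier is counted from the complex of the two partners. What does it cost to bend the partners into their shapes at the saddle point? The electronic distortion energy of partner A at B3LYP-D3(BJ)/def2-SVP in the gas phase, 3.4 kcal/mol, is smaller than that of partner B, 5.4 kcal/mol. Against that cost stands an electronic interaction energy of -17.8 kcal/mol between the two distorted partners at the transition state at B3LYP-D3(BJ)/def2-SVP in the gas phase. The step as a whole comes with a reaction energy of -61.7 kcal/mol in electronic energy between the minima at the two ends of the path at ωB97M-V/def2-TZVP//B3LYP-D3(BJ)/def2-SVP in the gas phase. And the height itself? The calculation arrives at a 4.5 kcal/mol barrier in electronic energy above the complex of the two partners at ωB97M-V/def2-TZVP//B3LYP-D3(BJ)/def2-SVP in the gas phase. The blind forecast of 8.0 kcal/mol for the barrier in electronic energy above the complex of the two partners at ωB97M-V/def2-TZVP//B3LYP-D3(BJ)/def2-SVP in the gas phase was 3.5 kcal/mol too high.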